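Which bonds are new and which are gone when the two molecules below become the one product drawn, and what stands at the reacting atoms?

The ketene `O=[C:6]=[CH:8]Br` has a bromine atom on C8, and C8 is doubly bonded to its central carbon C6. The aldehyde `CC(C)(C)[CH:4]=[O:3]` has a tert-butyl group on its carbonyl carbon C4, which is doubly bonded to O3. The product side is one molecule, `CC(C)(C)[C@@H:4]1[C@H:8](Br)[C:6](=O)[O:3]1`.

The step drawn here, read from left to right, is a [2+2] cycloaddition of a ketene with a carbonyl compound to a beta-lactone.

New on the product side are two bonds, each joining an atom of the ketene to an atom of the aldehyde. C8-C4 forms between the carbon with the bromine and the carbon with the tert-butyl group. C6-O3 forms between the central carbon of the ketene and the oxygen of the aldehyde. C8-C6 drops to a single bond, and C4-O3 drops to a single bond. No pair of atoms bonded on the reactant side ends up unbonded. The product has one four-membered ring, made of three carbons and one oxygen. The bromine atom and the tert-butyl group stand on neighbouring ring carbons. Both of these carbons are drawn as stereocentres, and neither reactant has a stereocentre.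

A single level serves throughout, B3LYP-D3(BJ)/def2-SVP in the gas phase, for geometries and harmonic frequencies too; the class is one in which two molecules become one; a reaction energy here is the product side's energy less the reactant side's, taken between the separate, relaxed molecules of the two sides. The electronic reaction energy of this step, -34.0 kcal/mol, becomes -29.2 kcal/mol with zero-point energy: the correction amounts to +4.8 kcal/mol. Zero-point energy is what vibrations hold even at absolute zero; one molecule made from two has more vibrations than the two had together. Across all classes, over 22,029 computed steps in which two molecules become one (none larger than 28 non-hydrogen atoms), the middle one of the corrections is +4.5 kcal/mol; four in five stay between +3.4 kcal/mol and +5.6 kcal/mol; a step of an unknown class can go by this: add 4.5 kcal/mol to its electronic reaction energy, give or take 1.1 kcal/mol. That count is mostly of cycloadditions, though, and a whole class of any kind can lie outside its margin. Set apart as this class, 383 counted steps show a median correction of +4.8 kcal/mol, with +4.2 kcal/mol to +5.2 kcal/mol for four in five; this step's own correction lies inside that range. The class's rule gives a further step's reaction energy with zero-point energy as its electronic reaction energy plus 4.8 kcal/mol, give or take 0.6 kcal/mol, as far as that range reaches from the median; what the margin covers is the correction's spread, not the error of a reaction energy. For this step the count of molecules alone leads to -29.5 kcal/mol, the calculation to -29.2 kcal/mol: a gap of 0.3 kcal/mol, inside the count's margin of 1.1 kcal/mol. The class's rule on this step: -34.0 kcal/mol plus 4.8 kcal/mol gives -29.2 kcal/mol, which is the computed value to the tenth; the nearer estimate is the class's.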